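The bonds to be made and changed stand in the labels of `C/[N:5]=[CH:2]/[N-:3][N+:1]#[C:9]C1CCC1>>C[n:5]1[cH:2][n:3][n:1][c:9]1C1CCC1`. The step drawn here, read from left to right, is a ring closure of an N-imidoyl nitrile imine to a 4H-1,2,4-triazole. One bond has to be made, C9-N5, and none has to be broken. The labelled atoms form an open chain in the sequence N5, C2, N3, N1, C9, so the new bond joins its two ends. N5 carries the methyl group and is doubly bonded to C2, which carries a hydrogen. N3 is bonded to C2 and N1 by single bonds and carries the formal negative charge. N1 carries the formal positive charge and is triply bonded to C9, and C9 carries the cyclobutyl group. The two formal charges cancel, so the reactant is neutral as a whole. Three further bonds change their drawn order in the same step: C2-N5 drops to a single bond, N3-C2 rises to a double bond, and C9-N1 drops to a double bond. The new C9-N5 bond closes a five-membered ring that holds three nitrogen atoms and two carbon atoms, and the product carries no formal charge. N5 now bears the methyl group, C2 and C9, and C9 bears the cyclobutyl group, N1 and N5. Both barriers count from the reactant at its lowest located minimum, at B3LYP-D3(BJ)/def2-SVP, with geometries and harmonic frequencies of that level, as an ideal gas at 298.15 K and 1 atm; in this class one molecule passes through the saddle point. A Gibbs free energy of activation adds to the electronic barrier the changes in zero-point energy, thermal enthalpy and, times minus the temperature, entropy. In electronic energy the barrier is 6.4 kcal/mol, in free energy 7.1 kcal/mol: this step's correction comes to +0.7 kcal/mol. One molecule keeps its translation and nearly all its rotation: the entropy term alone comes to +1.7 kcal/mol. The median of the corrections over 65 counted steps of this class is +0.6 kcal/mol; between 0.0 kcal/mol and +1.2 kcal/mol lie four of five; the step told here lies inside that range. For a further step of the class: its electronic barrier plus 0.6 kcal/mol, margin 0.6 kcal/mol: enough in at least four of five counted steps. The rule's answer for this step is 7.0 kcal/mol, the calculated barrier 7.1 kcal/mol; they part by 0.1 kcal/mol: inside the margin.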